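At the reactant end of the path, before any bond has started to change, there are two separate molecules. The step as drawn is `N#CC[C:2]#[N+:5][S-:6].C[CH:8]=[O:1]>>C[C@H:8]1[S:6][N:5]=[C:2](CC#N)[O:1]1`. As drawn, from left to right, this step is a 1,3-dipolar cycloaddition of a nitrile sulfide to a carbonyl group.

What is the nitrile sulfide here? It is `N#CC[C:2]#[N+:5][S-:6]`. Its reacting chain runs C2, N5, S6: C2 is joined to N5 by a triple bond, and N5 is joined to S6 by a single bond. N5 carries a formal positive charge and S6 a formal negative charge. S6 stands at the end of the chain and bears no further group.

What stands on C2? Its one other neighbour is a methylene carbon, and that methylene carries a cyano group. None of the atoms of this side chain has a label, and the side chain appears unchanged in the product.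

What is the carbonyl partner? It is acetaldehyde, `C[CH:8]=[O:1]`. C8 is joined to O1 by a double bond, and C8 bears a methyl group and one hydrogen. O1 stands at the end of the group and bears nothing further.

Which bonds are new? There are two. C2-O1 forms, and S6-C8 forms. The carbonyl oxygen thus joins the carbon end of the chain, and the carbonyl carbon joins the sulfur end. N5 takes no new partner and stays between C2 and S6.

Which drawn bonds change without forming? No drawn bond breaks. O1-C8 drops to a single bond. Between C2 and N5 the drawing has a triple bond on the left of the arrow and a double bond on the right. Both formal charges are gone from the drawn product.

What comes out at the other end? The product is `C[C@H:8]1[S:6][N:5]=[C:2](CC#N)[O:1]1`, with a ring of five atoms, in the order C8, S6, N5, C2, O1. C8 is now joined to both O1 and S6, keeps its methyl group and its hydrogen, and is drawn as a stereocentre. C2 is joined to O1, is double-bonded to N5, and keeps the methylene that carries the cyano group.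

Energies are electronic, at B3LYP-D3(BJ)/def2-SVP in the gas phase, counted from the complex of the two partners; how far a bond has come means the share made of its change in Wiberg bond order between the path's two ends. The step has a barrier of 10.8 kcal/mol and a reaction energy of -27.5 kcal/mol. The saddle point has C2-O1 at 1.96 Å (bond order 0.30) and S6-C8 at 2.60 Å (bond order 0.35). 33%: so far, on the mean, the two forming bonds have come at the saddle point; over 56 steps of the class, computed alike, the median is 32%, and the middle eight tenths run from 29% to 34%: this step lies at the upper edge of that span, within a point of its end. Cut in two at their median reaction energy, -23.5 kcal/mol, these steps stand so: the more downhill half has its saddle points at a median of 31%, the other half at 32%: within a point of each other: in this class the two halves do not part; this step is of the more downhill half. Beside two other classes computed alike, from the most downhill on, each with its median reaction energy and the median of how far the bonds have come at its saddle points: 382 steps of the kind a 1,3-dipolar cycloaddition of a nitrile sulfide to an alkyne: -75.1 kcal/mol, 18%; this step's own class, 56 steps: -23.5 kcal/mol, 32%; 134 steps of the kind a Nazarov cyclisation: -5.8 kcal/mol, 40%. In this step's class the bonds have come within 3 points of the class's median in eight of ten or more of the steps: so much to allow for on a next step of the class. This step's reaction energy is better taken from ωB97M-V/def2-TZVP, which on the same geometries gives -37.4 kcal/mol. At ωB97M-V/def2-TZVP the median reaction energy for this step's class would be about -36 kcal/mol in place of -23.5 kcal/mol. At ωB97M-V/def2-TZVP the median reaction energy for the 1,3-dipolar cycloaddition of a nitrile sulfide to an alkyne would be about -83 kcal/mol in place of -75.1 kcal/mol.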